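`C[C:2]1=[C:5](C(=O)C(F)(F)F)[C@@H:3]2CC[C@H:4]1[C:6]2=[O:7]>>C[C:2]1=[CH:4]CC[CH:3]=[C:5]1C(=O)C(F)(F)F.[C-:6]#[O+:7]`

`C[C:2]1=[C:5](c2cccc(F)c2)[C@@H:3]2CC[C@H:4]1[C:6]2=[O:7]>>C[C:2]1=[CH:4]CC[CH:3]=[C:5]1c1cccc(F)c1.[C-:6]#[O+:7]`

One class holds both reactions shown: taken from left to right as drawn, either one is a cheletropic loss of carbon monoxide from a cyclic ketone to a diene.

One group separates the two reactions: the trifluoroacetyl member has a trifluoroacetyl group on C5 where the 3-fluorophenyl member has a 3-fluorophenyl group. The bond changes are the same in both, so I write them once. Left-hand side: one molecule, a bicyclic ketone, its six-membered ring spanned by a carbonyl bridge. The bridge atom is C6, double-bonded to O7 and bonded to C3 and to C4. C5 and C2 share the ring's double bond, with C5 bonded to C3 and C2 bonded to C4. Right-hand side: two molecules, a six-membered ring with two double bonds, and carbon monoxide, made of C6 and O7. Gone on the right: C3-C6 and C4-C6 break. New on the right: C3-C5 rises to a double bond, C2-C4 rises to a double bond, and C5-C2 drops to a single bond, which now links the two double bonds. C6-O7 is drawn double on the left and triple on the right. Now the changed group. On the left it hangs on C5, one of the two double-bond carbons, and C5 is next to C3, an end of the broken C3-C6. On the right it is on C5 again, now an inner carbon of the diene chain C3, C5, C2, C4. Each side therefore has the group directly on an atom whose bonds change.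

Either member's reaction energy is a difference between the separate, relaxed molecules of the two sides: right-hand side less left-hand side; structures are not part of the comparison: reactants and products are the gas-phase ones in both media; a difference of 1.0 kcal/mol or less is too close to call; above that, the lower reaction energy is the more negative or less positive one; the four reaction energies are electronic energies, computed at B3LYP-D3(BJ)/def2-SVP.

The trifluoroacetyl member has a reaction energy of 15.3 kcal/mol in the gas phase, the 3-fluorophenyl member one of 14.1 kcal/mol: the 3-fluorophenyl member is lower in reaction energy by 1.2 kcal/mol.

In a conductor-like polarizable continuum model of acetonitrile the trifluoroacetyl member shows a reaction energy of 17.3 kcal/mol, the 3-fluorophenyl member one of 16.6 kcal/mol; with a difference of 0.7 kcal/mol no lower member is named.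

Subtracting the trifluoroacetyl member's reaction energy from the 3-fluorophenyl member's gives the energy of a formal exchange: the 3-fluorophenyl member's reaction forwards, the trifluoroacetyl member's backwards.

As the medium changes, the trifluoroacetyl member's reaction energy shifts by +2.0 kcal/mol, the 3-fluorophenyl member's by +2.5 kcal/mol; the difference between the two changes by 0.5 kcal/mol, from -1.2 kcal/mol to -0.7 kcal/mol.

From 264 reactions of this class 320 pairs were formed and counted: this change of medium shifts a reaction energy by 2.3 kcal/mol and the difference within a pair by 0.4 kcal/mol, median sizes; in eight pairs out of ten the difference changes by at most 0.9 kcal/mol; 192 pairs can be ranked in the gas phase, and in the conductor-like model of acetonitrile the ranking is unchanged in 175, reversed in none and lost, as too close, in 17; this pair was itself counted.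

On a further pair from this class, the difference in the gas phase is kept as the estimate in the conductor-like model of acetonitrile, with 0.9 kcal/mol either way covering eight cases out of ten; the lower member stays the lower in 175 of 192 pairs that can be ranked; for a single reaction energy the median shift is 2.3 kcal/mol, two times the difference's 0.4 kcal/mol or more; whether the continuum model is right in itself, these counts do not say.

Carried over unchanged, this pair's difference would be off by 0.5 kcal/mol, within the 0.9 kcal/mol allowed; the 3-fluorophenyl member lies lower in the gas phase, while in the conductor-like model of acetonitrile no lower member can be named.

How often such an estimate holds was counted on some computed cases of the class; for further cases it may hold less often.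

The gas-phase reaction energies are better taken from ωB97M-V/def2-TZVP, which on the same geometries gives +10.8 kcal/mol for the trifluoroacetyl member and +10.1 kcal/mol for the 3-fluorophenyl member.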